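Two new bonds have to be made in `C/[CH:7]=[N+:1](/C)[O-:4].C/[CH:9]=[CH:5]/C1OCCO1>>C[C@@H:7]1[N:1](C)[O:4][C@@H:9](C)[C@@H:5]1C1OCCO1`: C7-C5 and O4-C9. C7-N1 drops to a single bond, and C5-C9 drops to a single bond. N1-O4 is drawn single on both sides.

The step drawn here, read from left to right, is a 1,3-dipolar cycloaddition of a nitrone to an alkene.

C7 carries a methyl group, and so does N1, which bears the formal positive charge; O4 bears the formal negative charge. In the other partner, C9 carries a methyl group and C5 carries the dioxolane ring. With C7 joined to C5 and O4 joined to C9, the atoms C7, N1, O4, C9 and C5 make up a new ring of five atoms. The dioxolane ring is drawn alike on both sides, attached to C5, and the product carries methyl groups on C7, N1 and C9. The transition state on this path is the endo one, with the methyl group on C9 as the reference group.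

Now to the path itself. What follows is electronic energy at B3LYP-D3(BJ)/def2-SVP in the gas phase, with each barrier counted from the complex of the two partners, wherever nothing else is named. The bond orders are of Wiberg's kind, in the IAO basis and the charges are IAO charges. The pairs to watch are C7 with C5 and O4 with C9. 25% of the way along the stretch of the path in which the bonds change, the electronic energy at B3LYP-D3(BJ)/def2-SVP in the gas phase lies 14.6 kcal/mol above the complex of the two partners; C7-C5 measures 2.55 Å (bond order 0.11), O4-C9 measures 2.37 Å (0.13).

Where on the path does the transition state lie? The transition state comes at 51% of the stretch of the path in which the bonds change.

How high does the path reach at that saddle point? The climb comes out as a 19.8 kcal/mol barrier above the complex of the two partners, in electronic energy at B3LYP-D3(BJ)/def2-SVP in the gas phase. Beside it stands a 22.8 kcal/mol barrier above the complex of the two partners, in electronic energy at ωB97M-V/def2-TZVP//B3LYP-D3(BJ)/def2-SVP in the gas phase.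

How far have the two forming bonds come at the transition state? At the transition state the two forming bonds stand, on average, at 38% of their change in bond order; under 40% counts as early and over 60% as late, so it is early; the per cent of the stretch measures something else, the place on the way.

Which of the two new bonds has come further there? At the transition state, C7-C5 and O4-C9 are about equally far along.

And over the whole stretch, do C7-C5 and O4-C9 change together, or one after the other? Along the path C7-C5 and O4-C9 change together. Along the path the bonds change in one stage.

At what point is each of them half changed? C7-C5 is half changed at 58% of the stretch of the path in which the bonds change, and O4-C9 is half changed at 59% of that stretch.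

Beyond the transition state, the bonds to look at are C7-C5 and O4-C9 once more. 76% of the way along the stretch of the path in which the bonds change, the electronic energy at B3LYP-D3(BJ)/def2-SVP in the gas phase lies 10.0 kcal/mol above the complex of the two partners; C7-C5 measures 1.90 Å (bond order 0.73), O4-C9 measures 1.83 Å (0.67).

The path goes on beyond the point at 76% of that stretch: the energy there is still 30.1 kcal/mol above the minimum at the product end of the path. The calculation finds a -20.1 kcal/mol reaction energy between the minima at the two ends of the path, in electronic energy at B3LYP-D3(BJ)/def2-SVP in the gas phase.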